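The reactant `[C-:6]#[N+:4][c:9]1ccc(C(F)(F)F)cc1` is a benzene ring with two groups opposite each other. On ring carbon C9 sits the isocyano group, bound through N4; N4 carries the formal positive charge and the terminal atom C6 the formal negative charge. The trifluoromethyl group stands on the ring carbon para to C9, away from both reacting bonds. In the product `[N:4]#[C:6][c:9]1ccc(C(F)(F)F)cc1`, C9 bears a cyano group, bound through C6, and the formal charges are gone.

Which bonds change? The labelled step is `FC(F)(F)c1cc[c:9]([N+:4]#[C-:6])cc1>>FC(F)(F)c1cc[c:9]([C:6]#[N:4])cc1`. C9-C6 forms and C9-N4 breaks, while C6 and N4 stay joined by a triple bond on both sides.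

Where do the structures come from? The saddle point and the minima on both sides were optimised at B3LYP-D3(BJ)/def2-SVP, and every other level is a single point on those structures. How high is the barrier at each level, what is the reaction energy at each, and by how much does each barrier differ from the one at the level of the geometry?

Start with the level of the geometry. The level is B3LYP-D3(BJ)/def2-SVP in the gas phase and the energies are given in electronic energy, unless something else is named; a barrier is counted from the reactant at its lowest located minimum. For this step the calculation finds a barrier in electronic energy above the reactant at its lowest located minimum at B3LYP-D3(BJ)/def2-SVP in the gas phase that comes to 42.5 kcal/mol.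

What do the other levels give for the same saddle point? A second basis set on the same functional gives a barrier in electronic energy above the reactant at its lowest located minimum at B3LYP-D3(BJ)/6-31G(d)//B3LYP-D3(BJ)/def2-SVP in the gas phase that comes to 39.4 kcal/mol. A second functional, on the basis set of the geometry, gives a barrier in electronic energy above the reactant at its lowest located minimum at PBE0-D3(BJ)/def2-SVP//B3LYP-D3(BJ)/def2-SVP in the gas phase that comes to 41.5 kcal/mol. That second functional on the remaining basis set gives a barrier in electronic energy above the reactant at its lowest located minimum at PBE0-D3(BJ)/def2-TZVP//B3LYP-D3(BJ)/def2-SVP in the gas phase that comes to 38.2 kcal/mol. A third functional on that basis set gives a barrier in electronic energy above the reactant at its lowest located minimum at ωB97X-D/def2-TZVP//B3LYP-D3(BJ)/def2-SVP in the gas phase that comes to 39.2 kcal/mol.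

Where does the product lie against the reactant? The step has a -18.9 kcal/mol reaction energy in electronic energy between the separate, relaxed molecules of the two sides at B3LYP-D3(BJ)/def2-SVP in the gas phase. The second basis set gives a -20.9 kcal/mol reaction energy in electronic energy between the separate, relaxed molecules of the two sides at B3LYP-D3(BJ)/6-31G(d)//B3LYP-D3(BJ)/def2-SVP in the gas phase. The second functional yields a -19.4 kcal/mol reaction energy in electronic energy between the separate, relaxed molecules of the two sides at PBE0-D3(BJ)/def2-SVP//B3LYP-D3(BJ)/def2-SVP in the gas phase, and on the remaining basis set a -20.7 kcal/mol reaction energy in electronic energy between the separate, relaxed molecules of the two sides at PBE0-D3(BJ)/def2-TZVP//B3LYP-D3(BJ)/def2-SVP in the gas phase. The third functional gives a -19.9 kcal/mol reaction energy in electronic energy between the separate, relaxed molecules of the two sides at ωB97X-D/def2-TZVP//B3LYP-D3(BJ)/def2-SVP in the gas phase.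

How far does each barrier stand from the barrier at the level of the geometry? Taking the levels in the same order, going from B3LYP-D3(BJ)/def2-SVP to B3LYP-D3(BJ)/6-31G(d)//B3LYP-D3(BJ)/def2-SVP, in electronic energy in the gas phase, lowers the barrier, counted from the reactant at its lowest located minimum, by 3.1 kcal/mol. For the second functional on the remaining basis set, going from B3LYP-D3(BJ)/def2-SVP to PBE0-D3(BJ)/def2-TZVP//B3LYP-D3(BJ)/def2-SVP, in electronic energy in the gas phase, lowers the barrier, counted from the reactant at its lowest located minimum, by 4.3 kcal/mol. Then, for the third functional, going from B3LYP-D3(BJ)/def2-SVP to ωB97X-D/def2-TZVP//B3LYP-D3(BJ)/def2-SVP, in electronic energy in the gas phase, lowers the barrier, counted from the reactant at its lowest located minimum, by 3.3 kcal/mol.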